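`FC(F)(F)c1ccc([C@@H:4]2[CH2:2][CH:3]=[N:8]2)cc1>>FC(F)(F)c1ccc(/[CH:4]=[N:8]/[CH:3]=[CH2:2])cc1`

`Fc1ccc([C@@H:4]2[CH2:2][CH:3]=[N:8]2)cc1>>Fc1ccc(/[CH:4]=[N:8]/[CH:3]=[CH2:2])cc1`

The two reactions shown share their class: either one, taken from left to right as drawn, is a four-electron ring opening of a 1-azetine.

One group separates the two structures: the 4-(trifluoromethyl)phenyl member carries a trifluoromethyl group where the 4-fluorophenyl member carries a fluorine atom. On the left-hand side, each member is a four-membered ring of three carbons and one nitrogen, with an aryl ring attached to one of the ring carbons. On the right-hand side stands an open chain: the aryl ring on a carbon that is double-bonded to nitrogen, and that nitrogen bonded to a vinyl group. The labels take the left-hand ring round from C4 to C2, C3 and N8, then back to C4. C2 is a methylene carbon, and C3 carries the double bond to N8. For both members, C2-C4 breaks, and that is the one connection gone from the right-hand side. C2-C3 rises to a double bond, and so does N8-C4. C3-N8 drops to a single bond. The aryl ring is bonded directly to C4 on both sides, and C4 is an atom whose bonds change. The changed group stands on that aryl ring, at the position opposite the carbon bonded to C4. On either side, it is attached to none of C2, C3, C4 or N8.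

Structures are not part of the comparison: reactants and products are those optimised at B3LYP-D3(BJ)/def2-SVP for both levels; reaction energies are ranked with their signs, the more negative being the lower, and not ranked at 1.0 kcal/mol or less apart; a reaction energy is, for both members, the difference between the reactant and the product, each at its lowest located minimum, left-hand side subtracted from right-hand side; neither the kind of energy nor the medium changes: each number is an electronic reaction energy in the gas phase.

The reaction energies at M06-2X/def2-TZVP are -10.9 kcal/mol (the 4-(trifluoromethyl)phenyl member) and -12.0 kcal/mol (the 4-fluorophenyl member); the two differ by 1.1 kcal/mol, with the 4-fluorophenyl member the lower.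

At ωB97M-V/def2-TZVP, -8.5 kcal/mol is computed as the reaction energy of the 4-(trifluoromethyl)phenyl member, -9.6 kcal/mol as that of the 4-fluorophenyl member; the two differ by 1.1 kcal/mol, with the 4-fluorophenyl member the lower.

Run the 4-fluorophenyl member's reaction forwards and the 4-(trifluoromethyl)phenyl member's backwards, on paper: the energy of that exchange is the 4-fluorophenyl member's reaction energy less the 4-(trifluoromethyl)phenyl member's.

The 4-(trifluoromethyl)phenyl member's reaction energy shifts by +2.4 kcal/mol between M06-2X/def2-TZVP and ωB97M-V/def2-TZVP; the 4-fluorophenyl member's shifts by +2.4 kcal/mol; the difference is -1.1 kcal/mol both times: unchanged to the tenth.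

In this class, where 399 pairs of 336 reactions are counted, a reaction energy shifts by 2.1 kcal/mol in the median, a difference by 0.2 kcal/mol (sizes only); eight in ten differences change by 0.6 kcal/mol at most; a lower member can be named at M06-2X/def2-TZVP in 296 pairs: at ωB97M-V/def2-TZVP the same member is lower in 273, the other in none, and the call is too close in 23; this pair is part of that count.

In the case of one more pair from this class, take the difference at ωB97M-V/def2-TZVP to be its value at M06-2X/def2-TZVP: within 0.6 kcal/mol of that value eight times out of ten; in 273 of the 296 ranked pairs the lower member stays the same; single reaction energies are shifted at least twice as much, 2.1 kcal/mol against 0.2 kcal/mol in the median; what is measured is the change of level, not the error of either level.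

In this pair the difference is the same to the tenth at both settings, within the rule's 0.6 kcal/mol; at M06-2X/def2-TZVP as at ωB97M-V/def2-TZVP, the lower reaction energy belongs to the 4-fluorophenyl member.

How often such an estimate holds was counted on some computed cases of the class; for further cases it may hold less often.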